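Look at the reactant with me, `[H]/N=[N+:4]1\C([O-])=[CH:8][C@H:9]1C=C`. What sits around the reacting atoms? N4 is a ring nitrogen that carries a formal positive charge and a double bond to an outside nitrogen, which bears a hydrogen. C9 is bonded to N4, to C8 and to a vinyl group. C8 is double-bonded to the ring carbon that holds the negatively charged oxygen, and that carbon closes the ring back to N4. Count the ring of the drawn molecule: four members.

Now the product, `[H]/N=[N:4]\C(=O)/[CH:8]=[CH:9]\C=C`. What has happened? The ring is gone and you have an open chain. The oxygen-bearing carbon has become a carbonyl carbon, and the formal charges have disappeared. C9-N4 breaks. C8-C9 rises to a double bond, next to the vinyl group that was already there, and the bond between C8 and the oxygen-bearing carbon drops to a single bond. At the saddle point the reacting atoms form a ring of four atoms.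

The saddle point and the minima on both sides of it were optimised at B3LYP-D3(BJ)/def2-SVP, and the other levels are single points on those geometries. That leaves you with questions. How high is the climb to the ring opening? How much energy separates the two ends of the path? And how much does each number move when the level changes?

A word on bookkeeping comes next: barriers are counted from the minimum at the reactant end of the path; unless something else is named they are given in electronic energy, in the gas phase, at B3LYP-D3(BJ)/def2-SVP.

At the geometry's own level the opening of the ring has a barrier of 14.8 kcal/mol in electronic energy above the minimum at the reactant end of the path at B3LYP-D3(BJ)/def2-SVP in the gas phase. Between closed and open form the same calculation finds a reaction energy of -24.0 kcal/mol in electronic energy between the minima at the two ends of the path at B3LYP-D3(BJ)/def2-SVP in the gas phase.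

What does the next level say? You now get a barrier of 18.3 kcal/mol in electronic energy above the minimum at the reactant end of the path at M06-2X/def2-TZVP//B3LYP-D3(BJ)/def2-SVP in the gas phase. As for the shift, set against B3LYP-D3(BJ)/def2-SVP, M06-2X/def2-TZVP//B3LYP-D3(BJ)/def2-SVP raises the barrier, counted from the minimum at the reactant end of the path, by 3.5 kcal/mol, both in electronic energy in the gas phase. For the two ends of the path it yields a reaction energy of -23.6 kcal/mol in electronic energy between the minima at the two ends of the path at M06-2X/def2-TZVP//B3LYP-D3(BJ)/def2-SVP in the gas phase.

And the third level? Here the ring opening comes with a barrier of 17.8 kcal/mol in electronic energy above the minimum at the reactant end of the path at ωB97M-V/def2-TZVP//B3LYP-D3(BJ)/def2-SVP in the gas phase. The ends of the path are separated by a reaction energy of -24.1 kcal/mol in electronic energy between the minima at the two ends of the path at ωB97M-V/def2-TZVP//B3LYP-D3(BJ)/def2-SVP in the gas phase. For the barrier, set against B3LYP-D3(BJ)/def2-SVP, ωB97M-V/def2-TZVP//B3LYP-D3(BJ)/def2-SVP raises the barrier, counted from the minimum at the reactant end of the path, by 3.0 kcal/mol, both in electronic energy in the gas phase.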